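Start with what sits on the reacting atoms in `FC(F)[C:7]#[N+:3][CH2-:9].c1coc([C:8]#[N:1])n1>>FC(F)[C:7]1=[N:3][CH2:9][N:1]=[C:8]1c1ncco1`. You see C7 carrying a difluoromethyl group, and C8 carrying an oxazole ring, attached through the ring carbon between oxygen and nitrogen. C9 is a methylene end with a formal negative charge, and N3, bonded to both C7 and C9, has a formal positive charge. N1 is the nitrogen of the cyano group on C8. To keep the two molecules apart, partner A is `[CH2-:9][N+:3]#[C:7]C(F)F`, which bears N3, C7 and C9, and partner B is `[N:1]#[C:8]c1ncco1`, which bears N1 and C8.

As drawn, from left to right, this step is a 1,3-dipolar cycloaddition of a nitrile ylide to a cyano group.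

What has to happen? Two bonds form, C7-C8 and C9-N1, and a ring closes through C7, N3, C9, N1 and C8. You also see the C8-N1 and C7-N3 links drawn triple on the left and double on the right. How far have these changes come at the saddle point, which partner gives electrons, and how high is the climb?

Take the geometry now. The saddle point shows 2.20 Å for C7-C8 and 2.57 Å for C9-N1 at the transition state. Compare the ends of the new bonds in the product: a C7-C8 distance of 1.49 Å at the product end of the path and a C9-N1 distance of 1.45 Å.

How far has each bond come? Note the convention here: the bond orders are of Wiberg's kind, in the IAO basis and the charges are IAO charges, at B3LYP-D3(BJ)/def2-SVP. C7-C8 has covered 26% of the way to its product bond order at the transition state, and C9-N1 has covered 16% of the way to its product bond order. Among the bonds already present, you find a bond order of 2.56 for C8-N1 and a bond order of 1.58 for C9-N3. Where does this point lie between the two ends? The two forming bonds have made 21% of their change in bond order on average, and the saddle point is early. The path runs in one stage.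

Which partner gives electrons? Partner A has given up 0.20 e of charge at the transition state, and partner B has taken up 0.20 e of charge at the transition state. Look at the frontier orbitals as well: the gap from the HOMO of partner B to the LUMO of partner A at B3LYP-D3(BJ)/def2-SVP, 6.6 eV, is larger than the gap from the HOMO of partner A to the LUMO of partner B at B3LYP-D3(BJ)/def2-SVP, 4.3 eV.

Now the energy, and one convention for it: unless something else is named, barriers are counted from the complex of the two partners and given in electronic energy, in the gas phase, at ωB97M-V/def2-TZVP//B3LYP-D3(BJ)/def2-SVP. How high is the climb? The calculation gives a 10.3 kcal/mol barrier at ωB97M-V/def2-TZVP//B3LYP-D3(BJ)/def2-SVP in the gas phase, in electronic energy, above the complex of the two partners. And where does the step end? It ends with a reaction energy of -63.3 kcal/mol at ωB97M-V/def2-TZVP//B3LYP-D3(BJ)/def2-SVP in the gas phase, in electronic energy, between the minima at the two ends of the path.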